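What has to be known before any energy is what stands on the reacting atoms. The reaction as drawn is `[CH:6]#[N+:1][NH-:8].Fc1c(F)c(F)c([C:3]#[CH:5])c(F)c1F>>Fc1c(F)c(F)c(-[c:3]2[cH:6][n:1][nH:8][cH:5]2)c(F)c1F`. In the first reactant, C6 carries one hydrogen and is joined to N1, which bears the formal positive charge; N8 carries one hydrogen and the formal negative charge. In the alkyne, C3 bears the benzene ring with its five fluorine atoms, and C5 bears a hydrogen. Two new bonds must form, C6-C3 and N8-C5, and a five-membered ring closes through C3, C6, N1, N8 and C5. The step drawn here, read from left to right, is a 1,3-dipolar cycloaddition of a nitrile imine to an alkyne.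

How high is the saddle point between these two ends? And does one number deserve the name barrier, or does the answer move with the kind of energy, the method and the surroundings? A convention has to come first: the level is ωB97M-V/def2-TZVP//B3LYP-D3(BJ)/def2-SVP in the gas phase, the energies are given in electronic energy and a barrier is counted from the separated molecules, unless something else is named. On that footing the saddle point carries an 8.0 kcal/mol barrier at ωB97M-V/def2-TZVP//B3LYP-D3(BJ)/def2-SVP in the gas phase, in electronic energy, above the separated molecules.

Does the vibrational zero point change the answer? The calculation arrives at a 9.0 kcal/mol barrier at ωB97M-V/def2-TZVP//B3LYP-D3(BJ)/def2-SVP in the gas phase, in electronic energy with zero-point energy, above the separated molecules. The enthalpy of activation is the heat content of the saddle point minus that of the separated molecules, with vibrational and thermal terms and the pressure-volume term counted in. Here it stands as an 8.5 kcal/mol barrier at ωB97M-V/def2-TZVP//B3LYP-D3(BJ)/def2-SVP in the gas phase, in enthalpy, above the separated molecules. And what happens once free energy is asked for? Next comes a 20.1 kcal/mol barrier at ωB97M-V/def2-TZVP//B3LYP-D3(BJ)/def2-SVP in the gas phase, in free energy (harmonic, 1 atm), above the separated molecules. The low modes are a further choice, and their treatment brings a 20.8 kcal/mol barrier at ωB97M-V/def2-TZVP//B3LYP-D3(BJ)/def2-SVP in the gas phase, in free energy (low modes after Grimme, 1 atm), above the separated molecules. The standard state is another choice, which yields an 18.2 kcal/mol barrier at ωB97M-V/def2-TZVP//B3LYP-D3(BJ)/def2-SVP in the gas phase, in free energy (harmonic, 1 M), above the separated molecules. Its counterpart with the low modes treated in the second way is an 18.9 kcal/mol barrier at ωB97M-V/def2-TZVP//B3LYP-D3(BJ)/def2-SVP in the gas phase, in free energy (low modes after Grimme, 1 M), above the separated molecules.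

Now the method must be questioned, on unchanged geometries. With the saddle point and the minima on both sides kept as optimised at B3LYP-D3(BJ)/def2-SVP, the barrier in electronic energy above the separated molecules in the gas phase comes to 5.2 kcal/mol at B3LYP-D3(BJ)/def2-SVP, 7.2 kcal/mol at M06-2X/6-311+G(d,p), 6.7 kcal/mol at PBE0-D3(BJ)/def2-TZVP, 10.5 kcal/mol at ωB97X-D/def2-TZVP and 8.0 kcal/mol at ωB97M-V/def2-TZVP. Set against the geometry's own level, going from B3LYP-D3(BJ)/def2-SVP to M06-2X/6-311+G(d,p)//B3LYP-D3(BJ)/def2-SVP, in electronic energy in the gas phase, raises the barrier, counted from the separated molecules, by 2.0 kcal/mol. Likewise, going from B3LYP-D3(BJ)/def2-SVP to PBE0-D3(BJ)/def2-TZVP//B3LYP-D3(BJ)/def2-SVP, in electronic energy in the gas phase, raises the barrier, counted from the separated molecules, by 1.5 kcal/mol. For the remaining comparison, going from B3LYP-D3(BJ)/def2-SVP to ωB97X-D/def2-TZVP//B3LYP-D3(BJ)/def2-SVP, in electronic energy in the gas phase, raises the barrier, counted from the separated molecules, by 5.3 kcal/mol.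

What remains to ask about is the surrounding medium. At B3LYP-D3(BJ)/def2-SVP, in electronic energy, a conductor-like polarizable continuum model of acetonitrile in place of the gas phase raises the barrier, counted from the separated molecules, by 2.1 kcal/mol, and at B3LYP-D3(BJ)/def2-SVP, in electronic energy, the SMD (solvation model based on density) continuum model of acetonitrile in place of the gas phase raises the barrier, counted from the separated molecules, by 1.1 kcal/mol. At B3LYP-D3(BJ)/def2-SVP, in electronic energy, a conductor-like polarizable continuum model of toluene in place of the gas phase raises the barrier, counted from the separated molecules, by 1.2 kcal/mol, and at B3LYP-D3(BJ)/def2-SVP, in electronic energy, the SMD (solvation model based on density) continuum model of toluene in place of the gas phase moves the barrier, counted from the separated molecules, by 0.3 kcal/mol: the two values count as about the same.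

Where, finally, does the step lead? The step has a -106.3 kcal/mol reaction energy at B3LYP-D3(BJ)/def2-SVP in the gas phase, in electronic energy, between the minima at the two ends of the path. It ends with a -108.9 kcal/mol reaction energy at ωB97M-V/def2-TZVP//B3LYP-D3(BJ)/def2-SVP in the gas phase, in electronic energy, between the minima at the two ends of the path.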